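Question: for the cleavage of the cyclohexenol `O[C@@H]1C=CCCC1` into ethene `C=C` and the dienol `C=C/C=C/O`, how high is the barrier, how long are the two breaking bonds at the saddle point, and where on the path does that saddle point lie?

The forecaster could see the drawn structures, the list of bonds that change, the level of theory and the medium. It could see no energy, no distance and no bond order from the calculation. The labelled reaction is `O[C@@H:5]1[CH:7]=[CH:1][CH2:8][CH2:6][CH2:2]1>>[CH2:6]=[CH2:2].O/[CH:5]=[CH:7]/[CH:1]=[CH2:8]`.

The drawn structures already fix the bookkeeping. The reactant is a ring of six carbon atoms with a hydroxyl group on C5. C5-C2 breaks and C6-C8 breaks. C2-C6 rises to a double bond and becomes the ethene. C8-C1 rises to a double bond, C1-C7 drops to a single bond, and C5-C7 rises to a double bond, so the four remaining carbon atoms leave as a conjugated diene that carries the hydroxyl group at its C5 end. The reacting atoms form a ring of six atoms at the transition state.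

Now the forecast. The forecaster reasoned that the hydroxyl group stands on one of the carbon atoms that lose a ring bond. It expected the lone pairs on oxygen to support the radical character developing at C5, so that C5-C2 should be the weaker of the two breaking bonds. From this the forecaster concluded that C5-C2 would be stretched further than C6-C8 at the saddle point. The forecaster argued that two sigma bonds are given up while only two pi bonds and some conjugation are won, so the cleavage should cost much energy. Since the reaction should run toward products of higher energy, the forecaster judged that the transition state would look like the products. The forecaster thought that the hydroxyl group would stabilise the product diene by conjugation, and that a part of this help would be felt at the saddle point. The barrier was therefore expected to lie somewhat below that of the unsubstituted ring.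

Geometry comes before energy. The reactant minimum has a C5-C2 distance of 1.53 Å at the reactant end of the path and a C6-C8 distance of 1.53 Å. The optimised saddle point, with a single imaginary frequency of 528i cm-1, shows a C5-C2 distance of 2.29 Å at the transition state. On this distance, the forecast of 2.40 Å for C5-C2 was 0.11 Å too long, which counts as a hit. The other breaking bond appears with a C6-C8 distance of 2.19 Å. The forecast of 2.15 Å for C6-C8 was 0.04 Å too short, which counts as a hit.

The next question is how far the bonding has changed at that geometry. A convention is needed here: by bond order is meant the Wiberg bond order in the IAO basis, by charge the IAO charge, at B3LYP-D3(BJ)/def2-SVP. For the two breaking bonds the analysis finds C5-C2 with a bond order of 0.32 at the transition state and C6-C8 with a bond order of 0.39. The bond that becomes ethene is C2-C6 with a bond order of 1.55. In the diene part stand C8-C1 with a bond order of 1.49, C1-C7 with a bond order of 1.39 and C5-C7 with a bond order of 1.43. Expressed as progress, the two breaking bonds have made 64% of their change in bond order on average. Regarding the course of the path, along the path the bonds change in one stage. As to the place of the saddle point on the path, the blind forecast that the transition state would be late holds: the transition state is late.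

Last, the energies. Throughout, energies are given in electronic energy at ωB97M-V/def2-TZVP//B3LYP-D3(BJ)/def2-SVP in the gas phase, unless something else is named, and a barrier is counted from the minimum at the reactant end of the path. The two ends of the path are separated by a reaction energy of 44.3 kcal/mol in electronic energy between the minima at the two ends of the path at ωB97M-V/def2-TZVP//B3LYP-D3(BJ)/def2-SVP in the gas phase. The climb to the saddle point comes out as a barrier of 66.9 kcal/mol in electronic energy above the minimum at the reactant end of the path at ωB97M-V/def2-TZVP//B3LYP-D3(BJ)/def2-SVP in the gas phase. Against that value, the blind forecast of 62.0 kcal/mol for the barrier in electronic energy above the minimum at the reactant end of the path at ωB97M-V/def2-TZVP//B3LYP-D3(BJ)/def2-SVP in the gas phase was 4.9 kcal/mol too low.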